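`CO[C:8]([O:3][CH2:4][C:2](c1ccccc1)=[CH2:1])=[S:7]>>CO[C:8](=[O:3])[S:7][CH2:1][C:2](c1ccccc1)=[CH2:4]`

`COC(OC)[C:2](=[CH2:1])[CH2:4][O:3][C:8](OC)=[S:7]>>COC(OC)[C:2]([CH2:1][S:7][C:8](OC)=[O:3])=[CH2:4]`

One class holds both reactions shown: taken from left to right as drawn, either one is a [3,3] rearrangement of an O-allylic thiono compound to the S-allylic thiolo compound, drawn as one step.

The single change between the two structures is the group on C2: a phenyl ring in the phenyl member, and in the dimethoxymethyl member one carbon carrying two methoxy groups. The left-hand side of each reaction is the thiono compound. In it O3 links C8 to the methylene carbon C4, C4 is bonded to C2, C1 is the terminal methylene carbon, and S7 is the terminal sulfur on C8. The right-hand side is the thiolo compound. There S7 links C8 to C1, C4 is the terminal methylene carbon, and O3 is the carbonyl oxygen on C8. The same bonds differ in both reactions. S7-C1 is a new bond of the right-hand side, and O3-C4 is gone. C8-O3 rises to a double bond, and S7-C8 drops to a single bond. C4-C2 rises to a double bond, and C2-C1 drops to a single bond. On both sides the changed group sits on an atom whose bonds change: it is bonded directly to C2, the atom between C1 and C4.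

Which member has the lower, that is the more negative, reaction energy is said only for differences above 1.0 kcal/mol; only the kind of energy changes; level and medium stay B3LYP-D3(BJ)/def2-SVP and the gas phase; the four numbers rest on the structures optimised at B3LYP-D3(BJ)/def2-SVP, on which the harmonic frequencies are computed at the same level; one definition serves both members: right-hand side less left-hand side, taken between the reactant and the product, each at its lowest located minimum; each free energy is that of ideal gases at 1 atm and 298.15 K.

The phenyl member has a reaction energy of -15.3 kcal/mol in electronic energy, the dimethoxymethyl member one of -13.7 kcal/mol: a difference of 1.6 kcal/mol, and the phenyl member lies lower.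

The phenyl member's reaction energy in free energy amounts to -15.8 kcal/mol, the dimethoxymethyl member's to -14.6 kcal/mol: the phenyl member is lower in reaction energy by 1.2 kcal/mol.

On paper, the dimethoxymethyl member's reaction forwards and the phenyl member's backwards add up to an exchange, whose energy is the dimethoxymethyl member's reaction energy less the phenyl member's.

The step from electronic energy to free energy changes the reaction energy of the phenyl member by -0.5 kcal/mol and that of the dimethoxymethyl member by -0.9 kcal/mol; the difference was +1.6 kcal/mol and becomes +1.2 kcal/mol: a change of 0.4 kcal/mol.

From 135 reactions of this class 155 pairs were formed and counted: one reaction energy shifts by 0.9 kcal/mol and a pair's difference by 0.6 kcal/mol (median sizes); in eight pairs out of ten the difference changes by 1.2 kcal/mol at most; ranking is possible in electronic energy for 72 pairs: in free energy the ranking comes out the same in 55, opposite in 1, too close to call in 16; the pairs counted for the class include this pair.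

If a further pair from the class is to be judged, no correction is applied: the difference in electronic energy is taken over in free energy, and eight times out of ten that misses by 1.2 kcal/mol or less; of the 72 ranked pairs the ranking survives in 55; one reaction energy alone shifts by 0.9 kcal/mol in the median, more than the 0.6 kcal/mol of a difference but short of double; the 1.2 kcal/mol reflects how the differences scatter, not how accurate the harmonic treatment is.

The rule, applied to this pair, misses by 0.4 kcal/mol, within the 1.2 kcal/mol allowed; the phenyl member stays the lower member, in electronic energy and in free energy.

How often such an estimate holds was counted on some computed cases of the class; for further cases it may hold less often.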